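In `CC12C[O:5][CH:7](C1)[CH2:1]2>>CC1([CH3:1])C[O+:5]=[C-:7]C1`, the reacting carbon C7 carries the hydrogen H7, the ring oxygen O5, the methylene carbon C1 and a second methylene group, and C1 is also bonded to a quaternary carbon bearing a methyl group. Sorted by what happens to the bonds, this step stands with steps that start from one molecule, from two public data sets, recomputed at one level, in which likewise a carbon-hydrogen bond forms, a carbon-carbon bond breaks, a carbon-hydrogen bond breaks and a carbon-oxygen single bond becomes a double bond. Of a structure only the changing bonds, and which of them have an atom in common, decide on membership; 10 non-hydrogen atoms is the largest member's size. The reactant is a bicyclic ether of six ring atoms, neutral at every atom as drawn. Its two bridgehead carbons are C7 and that quaternary carbon, and three bridges join them: C1, the second methylene group, and a two-atom bridge of O5 and a third methylene group. H7 is the sole hydrogen on C7, and C1 holds two hydrogens of its own. Two bonds break, and both start at C7. C7-C1 breaks, which removes C1 from the bicyclic frame, and C7-H7 breaks in the same step. C1-H7 forms, so H7 passes from C7 to C1 within one molecule. C7-O5 rises to a double bond. The product is a single five-membered ring, an isomer of the reactant. Its quaternary carbon now bears two methyl groups, one of them C1 with the former H7 as its new third hydrogen. C7 now bears a formal negative charge and, beside the double bond to O5, one methylene group; O5 bears a formal positive charge. In this class one molecule passes through the saddle point; level, geometries and harmonic frequencies: B3LYP-D3(BJ)/def2-SVP; an ideal gas, 298.15 K, 1 atm; barriers count from the minimum at the reactant end of the path. From electronic to Gibbs free energy a barrier adds three changes: zero-point energy, thermal enthalpy, and entropy times minus the temperature. This step's barrier goes from 67.5 kcal/mol in electronic energy to 63.3 kcal/mol in free energy: by -4.2 kcal/mol. By itself the entropy term is -0.3 kcal/mol: on one molecule's way to the saddle point, translation and nearly all rotation stay as they were. Over 199 counted steps of the class: a median correction of -4.2 kcal/mol, -6.1 kcal/mol to -3.2 kcal/mol for four in five; this step's correction lies inside that range. To estimate a further step of this class, take 4.2 kcal/mol off its electronic barrier and expect to be within 1.9 kcal/mol, as for at least four in five counted steps. Checked on this step itself: 63.3 kcal/mol from the rule, 63.3 kcal/mol from the calculation, a distance of 0.0 kcal/mol, inside the margin.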